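`COc1ccc(/[CH:5]=[N+:3](/C)[O-:8])cc1.FC[C:9]#[CH:7]`

Structures first. C5 carries a hydrogen and a para-methoxyphenyl group and is double-bonded to N3. N3 carries a methyl group and O8, with the formal positive charge on N3 and the negative one on O8. On the other partner, C7 is the terminal alkyne carbon with its hydrogen, and C9 carries the fluoromethyl group. The reaction as drawn: `COc1ccc(/[CH:5]=[N+:3](/C)[O-:8])cc1.FC[C:9]#[CH:7]>>COc1ccc([C@@H:5]2[N:3](C)[O:8][CH:7]=[C:9]2CF)cc1`. As drawn, from left to right, this step is a 1,3-dipolar cycloaddition of a nitrone to an alkyne. C5-C9 and O8-C7 are the new bonds. C5-N3 drops to a single bond, and C9-C7 is drawn triple on the left and double on the right. The product contains a five-membered ring.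

Now what one might estimate from these structures alone. The forecaster reasoned that the aryl group on C5 would give up part of its conjugation on the way to the saddle point and add to the barrier. The forecaster thought that the fluoromethyl group would lower the empty orbital of the alkyne slightly and speed the reaction a little. The linear alkyne should also have to bend. For the overall step, the forecaster expected a product well below the reactants with two pi bonds traded for two sigma bonds. That gain should be tempered by the lost aryl conjugation and by the unsaturated ring.

How high is the climb? The level is ωB97M-V/def2-TZVP//B3LYP-D3(BJ)/def2-SVP in the gas phase, the energies are given in electronic energy and a barrier is counted from the separated molecules, unless something else is named. The calculation gives a barrier that comes to 12.0 kcal/mol above the separated molecules, in electronic energy at ωB97M-V/def2-TZVP//B3LYP-D3(BJ)/def2-SVP in the gas phase. The blind forecast of 14.0 kcal/mol for the barrier in electronic energy above the separated molecules at ωB97M-V/def2-TZVP//B3LYP-D3(BJ)/def2-SVP in the gas phase turned out 2.0 kcal/mol too high, which counts as a hit.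

Next, the same structures under other functionals. Keeping the structures of the saddle point and of the minima on both sides as B3LYP-D3(BJ)/def2-SVP gave them, the barrier in electronic energy above the separated molecules in the gas phase is 7.0 kcal/mol at B3LYP-D3(BJ)/def2-SVP, 13.7 kcal/mol at M06-2X/def2-TZVP, 15.3 kcal/mol at ωB97X-D/def2-TZVP and 12.0 kcal/mol at ωB97M-V/def2-TZVP. Noting the two shifts separately for later. Set against B3LYP-D3(BJ)/def2-SVP, M06-2X/def2-TZVP//B3LYP-D3(BJ)/def2-SVP raises the barrier, counted from the separated molecules, by 6.7 kcal/mol; both barriers are in electronic energy in the gas phase. Likewise, set against B3LYP-D3(BJ)/def2-SVP, ωB97X-D/def2-TZVP//B3LYP-D3(BJ)/def2-SVP raises the barrier, counted from the separated molecules, by 8.3 kcal/mol; both barriers are in electronic energy in the gas phase.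

Where does the step lead? The path has a reaction energy of -41.7 kcal/mol between the minima at the two ends of the path, in electronic energy at ωB97M-V/def2-TZVP//B3LYP-D3(BJ)/def2-SVP in the gas phase. The geometry calculation has a reaction energy of -38.0 kcal/mol between the minima at the two ends of the path, in electronic energy at B3LYP-D3(BJ)/def2-SVP in the gas phase. The step has a reaction energy of -48.9 kcal/mol between the separate, relaxed molecules of the two sides, in electronic energy at ωB97M-V/def2-TZVP//B3LYP-D3(BJ)/def2-SVP in the gas phase. The blind forecast of -35.0 kcal/mol for the reaction energy in electronic energy between the separate, relaxed molecules of the two sides at ωB97M-V/def2-TZVP//B3LYP-D3(BJ)/def2-SVP in the gas phase turned out 13.9 kcal/mol too high.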